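What happens, bond by bond, in the step `C[Si:9]Cl.Cc1ccc([SiH3:5])cc1>>Cc1ccc([SiH2:5][Si@@H:9](C)Cl)cc1`, and how high is its barrier?

To begin with the frontier orbitals, partner A is `C[Si:9]Cl`, which bears Si9, and partner B is `Cc1ccc([SiH3:5])cc1`, which bears Si5 and H5. Partner A has the HOMO of partner A at -6.4 eV at B3LYP-D3(BJ)/def2-SVP and the LUMO of partner A at -2.6 eV at B3LYP-D3(BJ)/def2-SVP. Partner B has the HOMO of partner B at -6.8 eV at B3LYP-D3(BJ)/def2-SVP and the LUMO of partner B at -0.7 eV at B3LYP-D3(BJ)/def2-SVP. Which pairing of a filled orbital with an empty one lies closer in energy? The gap from the HOMO of partner B to the LUMO of partner A at B3LYP-D3(BJ)/def2-SVP, 4.1 eV, is smaller than the gap from the HOMO of partner A to the LUMO of partner B at B3LYP-D3(BJ)/def2-SVP, 5.8 eV.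

As drawn, from left to right, this step is an insertion of a silylene into the Si-H bond of a hydrosilane. The silylene in this step bears a chlorine atom on its silicon.

The drawn structures fix what has to change. Si9-Si5 forms, Si9-H5 forms and Si5-H5 breaks, so both new bonds end on Si9. As drawn, Si9 starts with two substituents, a methyl group and the chlorine atom, and ends with four. Si5 starts with H5, two further hydrogens and a methyl-substituted benzene ring, and it keeps all of these except H5.

How long are the three bonds at the saddle point? The optimised structure has Si9-Si5 at 2.40 Å and Si9-H5 at 1.69 Å and Si5-H5 at 1.75 Å at the transition state. For comparison, the ends of the path have an Si5-H5 distance of 1.51 Å at the reactant end of the path, an Si9-Si5 distance of 2.34 Å at the product end of the path and an Si9-H5 distance of 1.49 Å.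

How far has each bond come, and where does the saddle point lie between reactant and product? Charges are IAO charges and bond orders are Wiberg bond orders in the IAO basis, at B3LYP-D3(BJ)/def2-SVP. Of the three bonds, Si9-Si5 has made 65% of its change in bond order at the transition state. For the two bonds to H5, Si9-H5 and Si5-H5 are about equally far along at the transition state. Over all three, the three forming and breaking bonds have made 60% of their change in bond order on average at the transition state, and this is a late transition state.

How does the charge on the reacting atoms compare between the start and the saddle point? Si9 carries 0.48 e on Si9 at the reactant end of the path and 0.42 e on Si9 at the transition state. H5 carries -0.13 e on H5 at the reactant end of the path and -0.08 e on H5 at the transition state. Si5 carries 0.66 e on Si5 at the reactant end of the path and 0.66 e on Si5 at the transition state.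

What does it cost to bend each partner into its shape at the saddle point? For the energies that come now, here the level is ωB97M-V/def2-TZVP//B3LYP-D3(BJ)/def2-SVP in the gas phase, energies are told in electronic energy and a barrier is measured from the separated molecules, save where something else is named. The electronic distortion energy of partner A at B3LYP-D3(BJ)/def2-SVP in the gas phase, 1.8 kcal/mol, is smaller than that of partner B, 21.0 kcal/mol. Opposite these costs stands an electronic interaction energy of -20.6 kcal/mol between the two distorted partners at the transition state at B3LYP-D3(BJ)/def2-SVP in the gas phase.

How high is the barrier? The calculation gives a 2.4 kcal/mol barrier above the separated molecules, in electronic energy at ωB97M-V/def2-TZVP//B3LYP-D3(BJ)/def2-SVP in the gas phase.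

Where does the step end? Its end point lies at a -44.0 kcal/mol reaction energy between the separate, relaxed molecules of the two sides, in electronic energy at ωB97M-V/def2-TZVP//B3LYP-D3(BJ)/def2-SVP in the gas phase.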